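`Br[C:7](/[CH:9]=[CH:1]/CCCC[CH:5]=[CH2:3])=[CH2:4]`

Bromine sits on C7, and C7 carries the methylene end C4 through a double bond. C7 is also joined to C9, and C9 is double-bonded to C1, so the two double bonds of this unit are conjugated. C9 and C1 each carry one hydrogen. From C1 a chain of four methylene groups runs to C5, and C5 is double-bonded to a second methylene end, C3. The whole reaction as drawn is `Br[C:7](/[CH:9]=[CH:1]/CCCC[CH:5]=[CH2:3])=[CH2:4]>>Br[C:7]1=[CH:9][C@@H:1]2CCCC[C@@H:5]2[CH2:3][CH2:4]1`. The step drawn here, read from left to right, is an intramolecular Diels-Alder reaction.

Reading the two sides against each other gives the bond changes. Two bonds form, C1-C5 and C4-C3. C1 and C5 are the two ends of the chain, so C1-C5 closes a ring through the methylene groups, while C4-C3 joins the two methylene ends. C9-C7 rises to a double bond. C1-C9 drops to a single bond, C7-C4 drops to a single bond, and C5-C3 drops to a single bond. The product holds two six-membered rings that share one bond, and the bromine stays on a ring double bond. None of the four methylene groups of the chain changes its bonds in the drawing.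

These structures leave the energies of the path open, and the place of its highest point too. What follows is electronic energy at B3LYP-D3(BJ)/def2-SVP in the gas phase, with each barrier counted from the minimum at the reactant end of the path, wherever nothing else is named. Bond orders are Wiberg bond orders in the IAO basis and charges are IAO charges.

Where on the path does the transition state lie? The transition state lies at 44% of the stretch of the path in which the bonds change. The atoms to look at there are C1 and C5 on one side of the new ring, and C4 and C3 on the other. The point at 44% of the stretch of the path in which the bonds change has an electronic energy at B3LYP-D3(BJ)/def2-SVP in the gas phase of 20.7 kcal/mol above the minimum at the reactant end of the path, with 2.39 Å for C1-C5 (bond order 0.30), 2.14 Å for C4-C3 (0.42).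

How high is the barrier that this saddle point sets for the reaction? The climb from the reactant comes out as a 20.7 kcal/mol barrier above the minimum at the reactant end of the path, in electronic energy at B3LYP-D3(BJ)/def2-SVP in the gas phase. Beside it stands a 26.4 kcal/mol barrier above the minimum at the reactant end of the path, in electronic energy at ωB97M-V/def2-TZVP//B3LYP-D3(BJ)/def2-SVP in the gas phase.

How far have the bond changes come at this saddle point? Judged by how far the bond changes have come at the transition state, 36% on average (under 40% early, over 60% late), the transition state is early; the per cent of the stretch says where it lies on the way, which is another measure. Along the whole route, the path has a single stage.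

What do C1-C5 and C4-C3 look like past the saddle point? The point at 77% of the stretch of the path in which the bonds change has an electronic energy at B3LYP-D3(BJ)/def2-SVP in the gas phase of 0.3 kcal/mol below the minimum at the reactant end of the path, with 2.06 Å for C1-C5 (bond order 0.75), 1.74 Å for C4-C3 (0.89). The point at 77% of that stretch is not the path's end: its energy stands 39.7 kcal/mol above the minimum at the product end of the path. The step as a whole has a reaction energy that comes to -40.0 kcal/mol between the minima at the two ends of the path, in electronic energy at B3LYP-D3(BJ)/def2-SVP in the gas phase.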